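Start at the reactant end of the path, before any bond has started to change. The step as drawn is `C[Si:3](C)(C)[C:6](c1ccc(F)cc1)=[O:8]>>C[Si:3](C)(C)[O:8][C:6]c1ccc(F)cc1`. The step drawn here, read from left to right, is a 1,2-shift of silicon from carbon to oxygen in an acylsilane.

Take the left side of the drawing, `C[Si:3](C)(C)[C:6](c1ccc(F)cc1)=[O:8]`, and go through it atom by atom. C6 is a carbonyl carbon with three neighbours. One neighbour is O8, joined to it by a double bond. Another is Si3. The third is a carbon of a benzene ring, so the carbonyl group is attached directly to that aromatic ring. The ring bears one fluorine atom, para to the ring carbon that is joined to C6. Si3 has four neighbours: three methyl groups and C6. O8 has C6 as its one neighbour. The molecule has two substituents on its carbonyl carbon, then, the trimethylsilyl group and the fluorophenyl group, and it has no hydrogen on C6, O8 or Si3. It carries no formal charge.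

Now the right side, `C[Si:3](C)(C)[O:8][C:6]c1ccc(F)cc1`. Si3 again has four neighbours, and three of them are the same methyl groups. The fourth is now O8. O8 has two neighbours, Si3 and C6, and stands between them as the oxygen of a chain running from silicon through oxygen to carbon. C6 has two neighbours, O8 and the ring carbon, and it is drawn with no further bond and no hydrogen, which makes this product a carbene. This molecule carries no formal charge either.

Laying one drawing over the other gives the list of changes. Si3-O8 forms, as the new bond. Si3-C6 breaks. C6-O8 drops to a single bond. The silicon atom thus ends up on the oxygen of the group that it started next to, and the carbon that once bore it ends up as the carbene centre. Everything else in the two drawings stays as it was: the three methyl groups on Si3, the benzene ring, and its fluorine atom.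

Energies are electronic, at B3LYP-D3(BJ)/def2-SVP in the gas phase, counted from the minimum at the reactant end of the path; how far a bond has come means the share made of its change in Wiberg bond order between the path's two ends. 34.9 kcal/mol up to the saddle point, +27.7 kcal/mol from end to end of the path. The saddle point in numbers: Si3-O8 1.88 Å (bond order 0.41) and Si3-C6 2.04 Å (bond order 0.49). At the saddle point the two forming and breaking bonds have come 51% of their way on the mean; its class, 50 steps computed alike, has a median of 56%, with eight of ten from 50% to 62%: this step lies at the lower edge of that span, within a point of its end. Of these steps the half with a reaction energy of +32.5 kcal/mol or under has its saddle points at a median of 51%, the other half at 58%: in this class the bonds have come less far at the saddle points of the less uphill steps; this step is of the less uphill half. Taken class by class, 154 classes computed alike: the classes' saddle points lie at a median of 26% in the third with the most downhill median reaction energies (-108.0 kcal/mol to -35.0 kcal/mol), 39% in the middle third, 51% in the third at the uphill end (-10.0 kcal/mol to +38.3 kcal/mol); this step's class, at +32.5 kcal/mol, belongs to the last third; for related steps textbooks know this direction, the more downhill the earlier the saddle point, as the Hammond postulate. A next step of this step's class has 6 points to allow for around the class's median: eight of ten or more of its steps keep within that; less far the less uphill that next step is.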